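`C[C:3](C)=[S+:5][O-:6].CC[C:2](C(=O)OC)=[CH2:8]`

Start with the ring of five reacting atoms at the saddle point, C2, C8, C3, S5 and O6, and see where those atoms come from: `C[C:3](C)=[S+:5][O-:6].CC[C:2](C(=O)OC)=[CH2:8]>>CC[C@@:2]1(C(=O)OC)[O:6][S:5][C:3](C)(C)[CH2:8]1`. You have two molecules on the left. In the left-hand one, C3 carries two methyl groups and is doubly bonded to S5, and S5 carries O6. S5 is drawn with a positive formal charge and O6 with a negative one. In the alkene, C2 and C8 share a double bond: C8 is a methylene end, and C2 carries an ethyl group and the methyl ester group.

What do you need to get to the right-hand side? Read the product as drawn: it has a five-membered ring of one oxygen, one sulfur and three carbons. Walk round it and you meet C2, O6, S5, C3 and C8, in that sequence, and back to C2. Which bonds are new? C3-C8 forms, joining the dimethyl-bearing carbon to the methylene end. O6-C2 forms on the other side, joining the oxygen to the carbon with the ester group. Which double bonds are lost? C3-S5 drops to a single bond, and C8-C2 drops to a single bond.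

What happens to the formal charges? In the product S5 and O6 are both neutral as drawn, and S5 has two single bonds, one to C3 and one to O6. And C2? It carries four different groups in the product: the ethyl group, the ester group, O6 and C8. The drawing fixes its configuration.

All of this belongs to the same step, and you pass from the two molecules to the ring across one saddle point. In the calculation the transition state is endo, with the ester carbonyl group s-cis to the C8-C2 double bond. So how high is that pass?

Energies are electronic, at B3LYP-D3(BJ)/def2-SVP; the barrier is counted from the complex of the two partners; each number in a solvent rests on single points at the gas-phase geometries and is set against the gas phase; 0.5 kcal/mol or less counts as about the same. For the closing of this ring, the calculation finds a barrier of 15.3 kcal/mol in the gas phase. In the conductor-like model acetonitrile raises the barrier by 0.1 kcal/mol and toluene leaves it unchanged to the tenth of a kcal/mol: both count as about the same as in the gas phase. In SMD acetonitrile lowers the barrier by 0.4 kcal/mol and toluene lowers it by 0.3 kcal/mol: both count as about the same as in the gas phase. For each solvent the two continuum models, the conductor-like one and SMD, give barriers within 0.5 kcal/mol of each other. Charges are IAO charges. The labelled atoms are C3, S5 and O6 of the left-hand molecule and C2 and C8 of the alkene, and at them C3-C8 forms, O6-C2 forms, C3-S5 drops to a single bond and C8-C2 drops to a single bond. The labelled atoms bear 0.34 e less charge, whatever its sign, at the transition state than at the reactant end of the path. Of every 100 steps computed alike whose labelled atoms bear over 0.10 e less charge, signs aside, at the transition state, acetonitrile in the conductor-like model lowers the barrier in 31, leaves it about the same in 36 and raises it in 33: this step is one of the 36 with about the same barrier; in SMD acetonitrile leaves this step's barrier about the same. Oxidised sulfur needs a larger basis than def2-SVP. This step's gas-phase barrier is better taken from ωB97M-V/def2-TZVP, which on the same geometries gives 23.3 kcal/mol.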